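Exam question: how high is the barrier of the step `C[N-:3][N+:5]#[C:6]c1ccccc1F.c1csc([CH:7]=[O:8])c1>>C[N:3]1[N:5]=[C:6](c2ccccc2F)[O:8][C@H:7]1c1cccs1`, and which different numbers can rightly be called that barrier?

Two new bonds have to be made, C6-O8 and N3-C7. As drawn, O8-C7 drops to a single bond, and C6-N5 is a triple bond on the left and a double bond on the right. N3 carries the methyl group and the formal negative charge, N5 the formal positive charge, C6 the fluorinated benzene ring and C7 the thiophene ring. The new ring holds five atoms: N3, N5, C6, O8 and C7. The step drawn here, read from left to right, is a 1,3-dipolar cycloaddition of a nitrile imine to a carbonyl group.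

How high does the saddle point stand? How does its height shift with the kind of energy? From which zero is it counted?

Unless something else is named, an energy here is an electronic energy at ωB97M-V/def2-TZVP on geometries from B3LYP-D3(BJ)/def2-SVP in the gas phase and a barrier is counted from the separated molecules. The bare answer is a 3.6 kcal/mol barrier at ωB97M-V/def2-TZVP//B3LYP-D3(BJ)/def2-SVP in the gas phase, in electronic energy, above the separated molecules.

Now the kinds of energy, taken one at a time. The zero-point term brings a 4.4 kcal/mol barrier at ωB97M-V/def2-TZVP//B3LYP-D3(BJ)/def2-SVP in the gas phase, in electronic energy with zero-point energy, above the separated molecules. The enthalpy of activation is the enthalpy of the transition state minus that of the starting molecules, with vibrational and thermal energy included on both sides. As enthalpy, the step shows a 4.1 kcal/mol barrier at ωB97M-V/def2-TZVP//B3LYP-D3(BJ)/def2-SVP in the gas phase, in enthalpy, above the separated molecules. Free energy comes next, and its harmonic form gives a 17.2 kcal/mol barrier at ωB97M-V/def2-TZVP//B3LYP-D3(BJ)/def2-SVP in the gas phase, in free energy (harmonic, 1 atm), above the separated molecules. Grimme's treatment of the low modes gives an 18.6 kcal/mol barrier at ωB97M-V/def2-TZVP//B3LYP-D3(BJ)/def2-SVP in the gas phase, in free energy (low modes after Grimme, 1 atm), above the separated molecules. The standard state is the remaining setting, and in the harmonic form it leads to a 15.3 kcal/mol barrier at ωB97M-V/def2-TZVP//B3LYP-D3(BJ)/def2-SVP in the gas phase, in free energy (harmonic, 1 M), above the separated molecules. With the low modes after Grimme, the same standard state leaves a 16.7 kcal/mol barrier at ωB97M-V/def2-TZVP//B3LYP-D3(BJ)/def2-SVP in the gas phase, in free energy (low modes after Grimme, 1 M), above the separated molecules.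

From where is the barrier counted? Two zeros are available for two partners: the separated molecules and the complex that they form. Counted from the complex of the two partners the barrier in electronic energy at B3LYP-D3(BJ)/def2-SVP in the gas phase is 9.8 kcal/mol higher than counted from the separated molecules. The depth of the complex is no sharp number here: in a double-zeta basis close partners borrow each other's basis functions, and that lowers both the complex and the transition state by a few kcal/mol against the separated molecules. The saddle point shows a 10.5 kcal/mol barrier at ωB97M-V/def2-TZVP//B3LYP-D3(BJ)/def2-SVP in the gas phase, in electronic energy, above the complex of the two partners. In free energy, the harmonic form shows a 12.3 kcal/mol barrier at ωB97M-V/def2-TZVP//B3LYP-D3(BJ)/def2-SVP in the gas phase, in free energy (harmonic, 1 M), above the complex of the two partners.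

The step ends with a -49.2 kcal/mol reaction energy at ωB97M-V/def2-TZVP//B3LYP-D3(BJ)/def2-SVP in the gas phase, in electronic energy, between the minima at the two ends of the path. The path also has a -38.8 kcal/mol reaction energy at B3LYP-D3(BJ)/def2-SVP in the gas phase, in electronic energy, between the minima at the two ends of the path.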